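Question: which bonds change in `Clc1ccc([C:7]([CH:10]=[C:6]=[O:2])=[O:1])cc1.FC(F)(F)[CH:4]=[O:5]>>FC(F)(F)[C@@H:4]1[O:1][C:7](c2ccc(Cl)cc2)=[CH:10][C:6](=[O:2])[O:5]1`, and how high is the barrier of this step?

Two bonds have to be made, O1-C4 and C6-O5, and neither partner loses a bond outright. The remaining changes are changes of order: O1-C7 drops to a single bond, C10-C6 drops to a single bond, C4-O5 drops to a single bond, and C7-C10 rises to a double bond.

Now the partners. In `[O:2]=[C:6]=[CH:10][C:7](=[O:1])c1ccc(Cl)cc1`, C7 carries the chlorophenyl ring and the carbonyl oxygen O1, C10 bears one hydrogen and links C7 to C6, and C6 is the ketene carbon, doubly bonded to C10 on one side and to O2 on the other. In `[O:5]=[CH:4]C(F)(F)F`, C4 bears one hydrogen and the trifluoromethyl group and is doubly bonded to O5. The ketene partner offers a chain of four atoms, O1, C7, C10 and C6, with a double bond at each end and the single bond C7-C10 between them. The aldehyde offers two atoms, C4 and O5. Joining the ends of the chain to these two atoms, O1 to C4 and C6 to O5, closes a ring.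

The ring of `[O:2]=[C:6]1[CH:10]=[C:7](c2ccc(Cl)cc2)[O:1][C@@H:4](C(F)(F)F)[O:5]1` as drawn has six atoms: C4, O1, C7, C10, C6 and O5. Inside it, the one carbon-carbon double bond lies between C7 and C10, and C7 still carries the chlorophenyl ring. C6 is now a carbonyl carbon, bonded to O5 in the ring and to O2 outside it. C4 ends with four single bonds, to hydrogen, to the trifluoromethyl carbon, to O1 and to O5, and is drawn as a stereocentre. Nothing leaves: every atom of both partners stands in the product. What remains is the height of the barrier for this step.

No structure was relaxed in a solvent: each number there rests on single points at the gas-phase geometries and is set against the gas phase; energies are electronic, at B3LYP-D3(BJ)/def2-SVP, the barrier counted from the complex of the two partners; 0.5 kcal/mol or less counts as about the same. The calculation gives the step a barrier of 6.7 kcal/mol in the gas phase. The saddle point of this step lies on the path that joins O1 to C4 and C6 to O5. Acetonitrile raises the barrier by 0.3 kcal/mol in the conductor-like model and raises it by 0.1 kcal/mol in SMD: both count as about the same as in the gas phase. Toluene raises the barrier by 0.2 kcal/mol in the conductor-like model and leaves it unchanged to the tenth of a kcal/mol in SMD: both count as about the same as in the gas phase. Acetonitrile and toluene leave the barrier about where the other does, 0.1 kcal/mol apart, both in the conductor-like model. By charge is meant the IAO charge. The labelled atoms are O1, O2, C4, O5, C6, C7 and C10, the ring atoms of the product and the carbonyl oxygen at C6; at them O1-C4 and C6-O5 form, O1-C7, C10-C6 and C4-O5 each drop to a single bond, C7-C10 rises to a double bond, and O2-C6 is drawn as a double bond on both sides. The labelled atoms bear about as much charge, whatever its sign, at the transition state as at the reactant end of the path. Of every 100 steps computed alike whose labelled atoms bear about as much charge, signs aside, at the transition state, acetonitrile in the conductor-like model lowers the barrier in 47, leaves it about the same in 35 and raises it in 18: this step is one of the 35 with about the same barrier; in SMD acetonitrile leaves this step's barrier about the same.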